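`CC(=O)[CH:9]=[N+:1]=[N-:8].CC[C:5]#[C:4]C`

Two bonds have to be made here, C9-C5 and N8-C4, and none has to be broken outright, in the reaction `CC(=O)[CH:9]=[N+:1]=[N-:8].CC[C:5]#[C:4]C>>CC[C:5]1=[C:4](C)[N:8]=[N:1][C@H:9]1C(C)=O`.

Start with the partners. In `CC(=O)[CH:9]=[N+:1]=[N-:8]` the carbon C9 carries one hydrogen and an acetyl group, and a chain of two nitrogens runs from it: N1 stands in the middle and bears the positive formal charge, while N8 stands at the end and bears the negative one. In `CC[C:5]#[C:4]C` the two carbons of the triple bond are C5, which carries an ethyl group, and C4, which carries a methyl group.

The labels fix which atom goes to which: C9 joins C5, and N8 joins C4. So the chain C9, N1, N8 closes onto C4 and C5, and a ring of five atoms results, `CC[C:5]1=[C:4](C)[N:8]=[N:1][C@H:9]1C(C)=O`. In that ring C9 keeps its hydrogen and its acetyl group, C9-N1 drops to a single bond, and C5-C4 is drawn double where `CC#CCC` has it triple.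

As drawn, from left to right, this step is a 1,3-dipolar cycloaddition of a diazo compound to an alkyne.

Two conventions apply from here on. The setting, unless another is named: electronic energy, B3LYP-D3(BJ)/def2-SVP, the gas phase, with a barrier measured from the complex of the two partners. By bond order is meant the Wiberg bond order in the IAO basis, by charge the IAO charge.

How long are C9-C5 and N8-C4 on the way up, and what bond orders do they carry? At 24% of the stretch of the path in which the bonds change, the electronic energy at B3LYP-D3(BJ)/def2-SVP in the gas phase is 22.4 kcal/mol above the complex of the two partners, with C9-C5 at 2.39 Å (bond order 0.18), N8-C4 at 2.32 Å (0.19).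

The saddle point is the next place to stop on the path from `CC(=O)C=[N+]=[N-]` and `CC#CCC`. Where does it lie? The transition state lies at 34% of the stretch of the path in which the bonds change.

How high is that point? The calculation gives a barrier of 23.6 kcal/mol in electronic energy above the complex of the two partners at B3LYP-D3(BJ)/def2-SVP in the gas phase. Beside it stands a barrier of 25.8 kcal/mol in electronic energy above the complex of the two partners at ωB97M-V/def2-TZVP//B3LYP-D3(BJ)/def2-SVP in the gas phase.

C9-N1 and C5-C4 belong in the account beside the two new bonds. How far have the bond changes come at the transition state? Judged by how far the bond changes have come at the transition state, 28% on average (under 40% early, over 60% late), the transition state is early; the per cent of the stretch says where it lies on the way, which is another measure. The path has a single stage.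

C9-C5 and N8-C4 stay the bonds to follow on the other side of the transition state. How do they stand near the close of the stretch? At 99% of the stretch of the path in which the bonds change, the electronic energy at B3LYP-D3(BJ)/def2-SVP in the gas phase is 27.1 kcal/mol below the complex of the two partners, with C9-C5 at 1.57 Å (bond order 0.96), N8-C4 at 1.53 Å (1.01). The path goes on beyond the point at 99% of that stretch: the energy there is still 9.9 kcal/mol above the minimum at the product end of the path. This step has a -37.0 kcal/mol reaction energy in electronic energy between the minima at the two ends of the path at B3LYP-D3(BJ)/def2-SVP in the gas phase.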